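The reactant `[H]/N=[C:9](/[C:8]#[N:4])[O:1][CH:2]=[O:6]` carries three groups on the imine carbon C9. One is the imine nitrogen with its hydrogen, one is the cyano group made of C8 and N4, and one is the formyloxy group attached through O1. In that formyloxy group O1 is bonded to the formyl carbon C2, and C2 bears a hydrogen and the carbonyl oxygen O6. In the product `N=[C:9]=[C:8]=[N:4][O:6][CH:2]=[O:1]` the formyloxy group hangs on N4 through O6, and the imine nitrogen, C9, C8 and N4 make up a chain of cumulated double bonds. As drawn, O6-N4 forms and C9-O1 breaks. C8-N4 goes from a triple bond to a double bond as drawn, while C9-C8 rises to a double bond. Within the formyl unit the two oxygen atoms exchange roles. O1, C2, O6, N4, C8 and C9 are the reacting atoms, so the transition state contains a ring of six atoms.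

The forecaster reasoned that O6 and N4 would lack the drive to join while the old bond is still intact. It reasoned that C9-O1 should stretch with the departing formate fragment taking the electrons, and that the charge left on C9 would spread along the cyano group to N4. Only then, the forecaster thought, could O6 close onto N4, so it expected the cleavage to run ahead of the closure. The forecaster judged that the product would be costly, with a cumulated chain and a weak nitrogen-oxygen bond, so it expected a late transition state. It expected a high barrier for a charge-separating rearrangement with no solvent to assist. The forecaster concluded that the path should show two stages through its single transition state, that is cleavage and then closure.

Two conventions are needed to follow the path: the bond orders are of Wiberg's kind, in the IAO basis and the charges are IAO charges, and energies are given in electronic energy at B3LYP-D3(BJ)/def2-SVP in the gas phase, unless something else is named, and a barrier is counted from the minimum at the reactant end of the path.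

What to look at near the reactant end is the pair of bonds that bind the formyloxy group. The calculation gives this position: 24% into the stretch of the path in which the bonds change, the electronic energy at B3LYP-D3(BJ)/def2-SVP in the gas phase stands at 46.9 kcal/mol above the minimum at the reactant end of the path; O6-N4 is 2.32 Å long (bond order 0.03), C9-O1 is 1.88 Å long (0.60). The next place to inspect the same two contacts is the top of the profile, where the calculation finds that 82% into that stretch the energy stands at 74.4 kcal/mol; O6-N4 is 1.77 Å long (bond order 0.58), C9-O1 is 2.57 Å long (0.03). On where the saddle point sits, the blind forecast that the transition state would be late holds: judged by how far the bond changes have come, the transition state is late. On the sequence of the two bonds, the forecast that C9-O1 would change before O6-N4 along the path holds: along the path O6-N4 lags behind C9-O1. On the form of the profile, the forecast that the path would run in two stages does not hold: the path has a single stage.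

How high is the climb? The calculation along the path gives a barrier of 74.4 kcal/mol in electronic energy above the minimum at the reactant end of the path at B3LYP-D3(BJ)/def2-SVP in the gas phase. Single-point energies on the same geometries give a barrier of 83.5 kcal/mol in electronic energy above the minimum at the reactant end of the path at ωB97M-V/def2-TZVP//B3LYP-D3(BJ)/def2-SVP in the gas phase. On the height, the blind forecast of 39.0 kcal/mol for the barrier in electronic energy above the minimum at the reactant end of the path at B3LYP-D3(BJ)/def2-SVP in the gas phase came out 35.4 kcal/mol too low.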